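We start where the forecaster started, with a first thought about a methyl radical and a ring carbon, and with these structures on the board: `c1c(c(C(=O)N[c:8]2c(cc3[c:2](nc(Cc4ccccc4)[nH]3)[cH:9]2)N(C)C)ccc1F)F.[CH3:5]>>[C:8]1(NC(c2ccc(cc2F)F)=O)[C@@H:9]([C:2]2N=C(Cc3ccccc3)NC2=CC=1N(C)C)[CH3:5]`. The step is an attack of a small carbon radical at a ring carbon of a six-membered aromatic ring.

Let us read the drawing slowly. C9 carries one hydrogen and lies between the ring-fusion carbon C2 and C8, which bears the amide nitrogen. The methyl carbon is C5. In the drawn product C9-C5 forms, and C2-C9 and C9-C8 each drop to a single bond. C9 there bears both a hydrogen and the methyl group.

Now we follow the forecaster's reasoning. The forecaster reasoned that the ring had to give up part of its aromatic stabilisation. It expected a real barrier for that reason. The forecaster judged methyl addition to benzene to be the closest comparison. It thought that the dimethylamino group, the amide nitrogen and the fused imidazole would feed electron density into the ring. It expected the spin in the adduct to spread over C2, C8 and, mistakenly, the carbon bearing the dimethylamino group, which is meta to C9; the spin reaches the ring CH para to C9 instead. On the forecaster's picture, the spread should lower the barrier slightly compared with benzene. The forecaster thought the methyl radical nearly neutral in polarity, and it expected no large polar gain from the ring. The forecaster expected the forming C9-C5 bond to be long at the transition state.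

We turn to the calculation and ask how high the barrier stands. For the energies on our board, gas-phase electronic energy is meant, counted from the separate molecules. The source of both energies and geometries is a neural network potential named OrbMol v2.

The calculation puts this step at a barrier of 5.1 kcal/mol. The blind guess of 6.5 kcal/mol for the barrier lies 1.4 kcal/mol over the calculated value. For the two sides of the step, we write down a reaction energy that comes to -24.0 kcal/mol between the separated, relaxed molecules of both sides. The path started from a single starting conformer.

Next come the geometries, beginning with the two ring bonds at C9. In the reactant we read C2-C9 at 1.39 Å at the reactant end and C9-C8 at 1.38 Å at the reactant end. The saddle point shows C2-C9 measuring 1.41 Å at the saddle point and C9-C8 at 1.41 Å at the transition state. In the product we find C2-C9 of length 1.49 Å at the path's end and C9-C8 at 1.51 Å at the path's end.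

That leaves the new bond. The product has C9-C5 of length 1.54 Å at the path's end. The saddle point has C9-C5 of length 2.24 Å at the saddle point. The forecast of 2.31 Å for C9-C5 is 0.07 Å longer than the calculated value. The potential imitates ωB97M-V with def2-TZVPD. A fit to DFT on related steps raised the energy of the separated reactants by four tenths of a kcal/mol.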